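In the reactant, `Fc1cc(F)cc(/[CH:3]=[CH:8]\[CH2:2][SiH3:5])c1`, C3 carries one hydrogen and a difluorophenyl group with its two fluorine atoms at the meta positions. A double bond joins C3 to C8, which carries one hydrogen and the methylene carbon C2, drawn cis to the aryl group across that double bond. C2 in turn holds the silyl group, in which Si5 bears three hydrogens. The product is `Fc1cc(F)cc([C@@H:3]([CH:8]=[CH2:2])[SiH3:5])c1`. As drawn, from left to right, this step is a 1,3-silyl shift of an allylsilane. Along the three-carbon chain C3, C8 and C2, the silyl group stands on opposite ends in the two structures: Si5 passes from C2 to C3. The new bond on the product side is Si5-C3, and the bond that is gone is Si5-C2. C8-C3 drops to a single bond, and C2-C8 rises to a double bond. C8 and C2 now make up a vinyl group, with C2 as its methylene end. C3 in the product carries four different groups: the aryl group, one hydrogen, the silyl group and the vinyl group. It is a stereocentre, and the product is drawn with one configuration at this carbon. Reaction energies are differences between the reactant and the product, each at its lowest located minimum; both levels are run on one set of geometries, from B3LYP-D3(BJ)/def2-SVP; all energies are electronic energies in the gas phase. This step's reaction energy reads 5.8 kcal/mol at B3LYP/def2-SVP and 5.0 kcal/mol at B3LYP-D3(BJ)/def2-SVP, a shift of -0.8 kcal/mol. For this class (227 counted steps), the same change of level shifts the reaction energy by -2.0 kcal/mol in the median, by -2.8 kcal/mol to -0.7 kcal/mol in eight of ten; this step is among those counted and lies inside that span. For a further step of this class, the reaction energy at B3LYP-D3(BJ)/def2-SVP is estimated as the one at B3LYP/def2-SVP less 2.0 kcal/mol, with a margin of 1.3 kcal/mol (how far that span reaches from its median); what the margin covers is the shift's spread among the counted steps, not the error of either level. Worked on this step, 5.8 kcal/mol less 2.0 kcal/mol makes 3.8 kcal/mol, where B3LYP-D3(BJ)/def2-SVP gives 5.0 kcal/mol; the two values lie 1.2 kcal/mol apart, inside the margin.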